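In the reaction `C/[N+:1]([CH2-:6])=[CH:4]/[C:8](C)=O.COCC[C:7]#[CH:2]>>COCC[C:7]1=[CH:2][C@H:4]([C:8](C)=O)[N:1](C)[CH2:6]1`, C4 of the ylide bears one hydrogen and an acetyl group attached through its carbonyl carbon C8, and C6 is a methylene end carrying the formal negative charge. Between them stands N1, which carries a methyl group and the formal positive charge and is double-bonded to C4. The alkyne is terminal: C2 bears hydrogen, and C7 bears a methoxyethyl chain. The step drawn here, read from left to right, is a 1,3-dipolar cycloaddition of an azomethine ylide to an alkyne. Two bonds form: C4-C2 joins the acetyl-bearing carbon of the ylide to the hydrogen-bearing alkyne carbon, and C6-C7 joins the methylene end to the chain-bearing alkyne carbon. The triple bond C2-C7 drops to a double bond, and the double bond N1-C4 drops to a single bond. The new ring of the product has five members, N1, C4, C2, C7 and C6, and carries no formal charge; C4 is now a stereocentre, with the configuration as drawn, bearing hydrogen, the acetyl group, N1 and C2. Harmonic frequencies, geometries and energies all come from B3LYP-D3(BJ)/def2-SVP, gas phase; both barriers are heights above the separated molecules; throughout this class two molecules meet at the saddle point. To the electronic barrier is added the change in zero-point energy, the energy that a molecule's vibrations keep even at absolute zero. This step has an electronic barrier of 4.1 kcal/mol; with zero-point energy it stands at 5.3 kcal/mol: a correction of +1.2 kcal/mol. In the 209 steps counted for this class the median correction is +1.2 kcal/mol, four in five from +0.7 kcal/mol to +1.6 kcal/mol; this step's correction lies inside that range. With only the electronic barrier of a further step in hand: add 1.2 kcal/mol, keep 0.5 kcal/mol as margin; at least four of five counted steps lay inside. For this step the sum is 5.3 kcal/mol, the computed barrier 5.3 kcal/mol: a gap of 0.0 kcal/mol, inside the margin.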